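`C[C:5](=O)[O:8]/[C:4](C)=[CH:9]\[C:1](c1cccc(C#N)c1)=[O:2]`

A: Start with the reactant as drawn. O8 is bonded to the acetyl carbon C5 and to C4, and C4 also bears a methyl group. C9 joins C4 to C1, and C1 carries the ketone oxygen O2 and a benzene ring with a cyano group. The whole step reads `C[C:5](=O)[O:8]/[C:4](C)=[CH:9]\[C:1](c1cccc(C#N)c1)=[O:2]>>C[C:5](=O)[O:2]/[C:1](c1cccc(C#N)c1)=[CH:9]\[C:4](C)=[O:8]`.

B: What changes?

A: O2-C5 forms and O8-C5 breaks. C1-C9 and C4-O8 each rise to a double bond. O2-C1 and C9-C4 each drop to a single bond. The step drawn here, read from left to right, is a 1,5-shift of an acyl group between the two oxygens of an enol ester of a 1,3-dicarbonyl compound.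

B: What would one expect from the structures alone?

A: The forecaster reasoned that the ketone oxygen would be a weak nucleophile for the attack on the acetyl carbon. It expected no direct help from the methyl group or the aryl ring, and it thought the cyano group too remote to matter. The forecaster expected that attack to make the climb a hard one.

B: And the balance between the two sides?

A: The forecaster judged the two sides nearly degenerate. It reasoned that the aryl ring would conjugate well with the enol double bond of the product, and it expected the cyano group to weaken that preference somewhat. The forecaster expected the product to lie marginally below the reactant.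

B: Then let us have the climb itself.

A: Energies are given in electronic energy at ωB97M-V/def2-TZVP//B3LYP-D3(BJ)/def2-SVP in the gas phase, unless something else is named, and a barrier is counted from the reactant at its lowest located minimum. The calculation arrives at a barrier in electronic energy above the reactant at its lowest located minimum at ωB97M-V/def2-TZVP//B3LYP-D3(BJ)/def2-SVP in the gas phase that comes to 14.0 kcal/mol. The blind forecast of 31.0 kcal/mol for the barrier in electronic energy above the reactant at its lowest located minimum at ωB97M-V/def2-TZVP//B3LYP-D3(BJ)/def2-SVP in the gas phase lies 17.0 kcal/mol over the calculated value.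

B: That is the bare electronic energy. What comes next?

A: Zero-point energy is the vibrational energy that a molecule keeps even in its lowest state. With that term included we have a barrier in electronic energy with zero-point energy above the reactant at its lowest located minimum at ωB97M-V/def2-TZVP//B3LYP-D3(BJ)/def2-SVP in the gas phase that comes to 13.4 kcal/mol.

B: And enthalpy?

A: For enthalpy the calculation holds a barrier in enthalpy above the reactant at its lowest located minimum at ωB97M-V/def2-TZVP//B3LYP-D3(BJ)/def2-SVP in the gas phase that comes to 12.9 kcal/mol.

B: Free energy?

A: Next comes a barrier in free energy (harmonic, 1 atm) above the reactant at its lowest located minimum at ωB97M-V/def2-TZVP//B3LYP-D3(BJ)/def2-SVP in the gas phase that comes to 14.9 kcal/mol. Going from electronic energy to free energy (harmonic, 1 atm) at B3LYP-D3(BJ)/def2-SVP in the gas phase moves the barrier, counted from the reactant at its lowest located minimum, by 0.9 kcal/mol, which counts as about the same.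

B: What do the low modes do?

A: Their treatment gives a barrier in free energy (low modes after Grimme, 1 atm) above the reactant at its lowest located minimum at ωB97M-V/def2-TZVP//B3LYP-D3(BJ)/def2-SVP in the gas phase that comes to 14.3 kcal/mol.

B: The standard state is still open.

A: Turning to it, we find a barrier in free energy (harmonic, 1 M) above the reactant at its lowest located minimum at ωB97M-V/def2-TZVP//B3LYP-D3(BJ)/def2-SVP in the gas phase that comes to 14.9 kcal/mol and a barrier in free energy (low modes after Grimme, 1 M) above the reactant at its lowest located minimum at ωB97M-V/def2-TZVP//B3LYP-D3(BJ)/def2-SVP in the gas phase that comes to 14.3 kcal/mol.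

B: Suppose the count starts at the minimum at the reactant end of the path.

A: Counted from there, the calculation holds a barrier in electronic energy above the minimum at the reactant end of the path at ωB97M-V/def2-TZVP//B3LYP-D3(BJ)/def2-SVP in the gas phase that comes to 13.9 kcal/mol.

B: Where does the step lead?

A: The step has a reaction energy in electronic energy between the minima at the two ends of the path at ωB97M-V/def2-TZVP//B3LYP-D3(BJ)/def2-SVP in the gas phase that comes to 0.5 kcal/mol. It also has a reaction energy in electronic energy between the minima at the two ends of the path at B3LYP-D3(BJ)/def2-SVP in the gas phase that comes to 0.6 kcal/mol. The calculation adds a reaction energy in electronic energy between the separate, relaxed molecules of the two sides at ωB97M-V/def2-TZVP//B3LYP-D3(BJ)/def2-SVP in the gas phase that comes to 0.6 kcal/mol.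

B: The blind forecast of -1.5 kcal/mol for the reaction energy in electronic energy between the separate, relaxed molecules of the two sides at ωB97M-V/def2-TZVP//B3LYP-D3(BJ)/def2-SVP in the gas phase lies 2.1 kcal/mol under the calculated value.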